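The question is which bonds change when a diazo ester meets a thioketone, and how high the barrier of that step is. The diazo compound `COC(=O)[CH:9]=[N+:8]=[N-:7]` has a methyl ester group and one hydrogen on C9; C9 is double-bonded to N8, which bears a formal positive charge, and N7 at the end of the chain bears a formal negative charge. The partner `C[C:2](C)=[S:1]` has two methyl groups on C2, which is double-bonded to S1. The drawn product is `COC(=O)[C@@H:9]1[N:8]=[N:7][C:2](C)(C)[S:1]1`. As drawn, from left to right, this step is a 1,3-dipolar cycloaddition of a diazo compound to a thiocarbonyl group. Two bonds form between the molecules: C9-S1 and N7-C2. C9-N8 drops to a single bond, and S1-C2 drops to a single bond. The new ring runs through C9, N8, N7, C2 and S1, with neither nitrogen bearing a formal charge. C9 now bears the hydrogen, the ester group, S1 and N8, and it is a stereocentre as drawn; C2 bears two methyl groups, S1 and N7. One level throughout, B3LYP-D3(BJ)/def2-SVP, gas phase, geometries and harmonic frequencies included; in this class two molecules meet at the saddle point; each barrier is taken from the separated molecules. To the electronic barrier is added the change in zero-point energy, the energy that a molecule's vibrations keep even at absolute zero. This step's barrier: 6.0 kcal/mol in electronic energy, 7.4 kcal/mol with zero-point energy; the correction is +1.4 kcal/mol. Four in five of 44 counted steps of the class show a correction from +1.0 kcal/mol to +1.8 kcal/mol, median +1.4 kcal/mol; this step's correction lies inside that range. A margin of 0.4 kcal/mol around the electronic barrier plus 1.4 kcal/mol took in at least four in five of these steps: keep it for a further step. Here: 6.0 kcal/mol plus 1.4 kcal/mol makes 7.4 kcal/mol, against 7.4 kcal/mol computed: 0.0 kcal/mol apart, inside the margin.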